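Two bonds have to be made and one broken in `C=[C:4](C)[NH:7]N.C/[N:3]=[CH:5]\N>>C=[C:4](C)[N:3](C)[C@H:5](N)[NH:7]N`: C5-N7 and N3-C4 form, N7-C4 breaks, and C5-N3 drops to a single bond. On the left, C4 carries a methylene end, a methyl group and N7, and N7 in turn carries an amino group. In the partner, N3 carries a methyl group and is double-bonded to C5, which carries an amino group of its own. On the right, C4 keeps its methylene end and its methyl group but stands on N3, and N7 with its amino group stands on C5. N3 thus has three carbon neighbours: the methyl carbon, C4 and C5. C5 has three nitrogen neighbours, N3, N7 and the amino nitrogen, and it is drawn as a stereocentre. N7 carries one hydrogen on both sides of the arrow.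

At the saddle point the reacting atoms form a ring of four atoms. This saddle point and the minima on both sides were optimised at B3LYP-D3(BJ)/def2-SVP in the gas phase. The levels B3LYP/def2-SVP, M06-2X/def2-TZVP and ωB97M-V/def2-TZVP enter as single points on those geometries. How high does the saddle point lie above the separated molecules? And how many kcal/mol separate one level's answer from another's?

What follows is electronic energy at B3LYP-D3(BJ)/def2-SVP in the gas phase wherever nothing else is named, with each barrier counted from the separated molecules. The dispersion term comes first. In the calculation, at B3LYP-D3(BJ)/def2-SVP, in electronic energy, the D3(BJ) dispersion term lowers the barrier, counted from the separated molecules, by 8.5 kcal/mol. Two further single points remain. By the calculation, going from B3LYP-D3(BJ)/def2-SVP to M06-2X/def2-TZVP//B3LYP-D3(BJ)/def2-SVP, in electronic energy in the gas phase, raises the barrier, counted from the separated molecules, by 3.1 kcal/mol. The last single point is next. For this single point, going from B3LYP-D3(BJ)/def2-SVP to ωB97M-V/def2-TZVP//B3LYP-D3(BJ)/def2-SVP, in electronic energy in the gas phase, raises the barrier, counted from the separated molecules, by 1.5 kcal/mol.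

That leaves the barriers themselves, taken in the same order of levels. As computed, the barrier in electronic energy above the separated molecules in the gas phase, always with the saddle point and the minima on both sides as optimised at B3LYP-D3(BJ)/def2-SVP, comes to 53.2 kcal/mol at B3LYP-D3(BJ)/def2-SVP, 61.7 kcal/mol at B3LYP/def2-SVP, 56.4 kcal/mol at M06-2X/def2-TZVP and 54.7 kcal/mol at ωB97M-V/def2-TZVP.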